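Let us start with what the drawing gives us. The diene `[CH2:9]=[CH:4][C:5](=[CH2:8])C(F)(F)F` has a trifluoromethyl group on C5, one of its two inner carbons; the other inner carbon, C4, bears only hydrogen, and both ends, C8 and C9, are methylene carbons. The alkene `[CH2:2]=[CH:3]C(=O)N(C)C` has the dimethylamide carbonyl attached to C3, while C2 is a plain methylene end. With labels the whole step is `FC(F)(F)[C:5]([CH:4]=[CH2:9])=[CH2:8].CN(C)C(=O)[CH:3]=[CH2:2]>>CN(C)C(=O)[C@H:3]1[CH2:8][C:5](C(F)(F)F)=[CH:4][CH2:9][CH2:2]1`.

We read the bond changes straight from the two sides. C9-C2 forms and C8-C3 forms. C9-C4 drops to a single bond, C5-C8 drops to a single bond and C2-C3 drops to a single bond. C4-C5 rises to a double bond. The product is a cyclohexene in which the amide-bearing C3 stands next to C8, and C8 next to the trifluoromethyl-bearing C5.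

At the saddle point the reacting atoms form a ring of six atoms, the diene is s-cis, and the approach is exo. We located that saddle point, and the minima on both sides of it, at B3LYP-D3(BJ)/def2-SVP in the gas phase; every other level here is a single point on those structures.

Now the questions we want on the board. How high is the barrier of this step? And how does that number differ when another level evaluates the same structures? Before any energy we fix the convention: what follows is electronic energy at B3LYP-D3(BJ)/def2-SVP in the gas phase wherever nothing else is named, with each barrier counted from the separated molecules.

We take the shifts before the barriers, and we begin with the other level that keeps the basis set of the geometry. In the calculation, set against B3LYP-D3(BJ)/def2-SVP, PBE0-D3(BJ)/def2-SVP//B3LYP-D3(BJ)/def2-SVP lowers the barrier, counted from the separated molecules, by 1.7 kcal/mol, both in electronic energy in the gas phase. Next we change both the functional name and the basis set name, and here set against B3LYP-D3(BJ)/def2-SVP, M06-2X/def2-TZVP//B3LYP-D3(BJ)/def2-SVP raises the barrier, counted from the separated molecules, by 5.8 kcal/mol, both in electronic energy in the gas phase.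

Then the barriers themselves, in that order of levels. At the geometry's own level the computed result is a barrier of 6.8 kcal/mol in electronic energy above the separated molecules at B3LYP-D3(BJ)/def2-SVP in the gas phase. The second level on our board yields a barrier of 5.1 kcal/mol in electronic energy above the separated molecules at PBE0-D3(BJ)/def2-SVP//B3LYP-D3(BJ)/def2-SVP in the gas phase. For the third level we write down a barrier of 12.7 kcal/mol in electronic energy above the separated molecules at M06-2X/def2-TZVP//B3LYP-D3(BJ)/def2-SVP in the gas phase.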